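Which bonds are made and broken in `[BH3-:4][NH3+:3].C[C:5](Cc1ccco1)=[O:9]>>[BH2:4][NH2:3].C[C@@H:5](Cc1ccco1)[OH:9]`, and what stands at the reacting atoms on each side? As drawn, from left to right, this step is a transfer of two hydrogens from an amine borane to a carbonyl group.

H4-C5 and H3-O9 are the new bonds; B4-H4 and H3-N3 are the ones lost. H4 leaves boron and passes to the carbonyl carbon C5, and H3 leaves nitrogen and passes to the carbonyl oxygen O9. On the left stands the amine borane `[BH3-:4][NH3+:3]`, ammonia borane: B4 carries three hydrogens and a formal negative charge, N3 carries three hydrogens and a formal positive charge, and the two atoms are bonded to each other. Its partner is the ketone `C[C:5](=[O:9])Cc1ccco1`, whose carbonyl carbon C5 bears a methyl group and a methylene group. The methylene group links to a furan ring, a five-membered ring with one oxygen, at the ring carbon next to that oxygen. On the right, `[BH2:4][NH2:3]` is the neutral aminoborane: B4 and N3 each hold two hydrogens, and neither carries a formal charge. The other product, `C[C@H:5]([OH:9])Cc1ccco1`, is the alcohol: C5-O9 drops to a single bond, and O9 carries the former H3 as a hydroxyl group. C5 bears the former H4, O9, the methyl group and the methylene group, four different substituents, and is drawn as one enantiomer.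

One set of geometries, optimised at B3LYP-D3(BJ)/def2-SVP, serves both levels; the comparison is of electronic energies in the gas phase; by reaction energy is meant the difference between the separate, relaxed molecules of the two sides. The reaction energy of this step is -23.6 kcal/mol at M06-2X/def2-TZVP, -21.3 kcal/mol at ωB97M-V/def2-TZVP; that is a shift of +2.3 kcal/mol. In this class, with 296 steps counted, shifts run from +2.0 kcal/mol to +2.7 kcal/mol in eight cases of ten, with a median of +2.3 kcal/mol; this step, one of those counted, lies inside that span. On a further step of the class, add 2.3 kcal/mol to its reaction energy at M06-2X/def2-TZVP to estimate the one at ωB97M-V/def2-TZVP, usually to within 0.4 kcal/mol (how far that span reaches from its median); the margin tells how well the one level can stand in for the other in this class, not how accurate either is. On this step -23.6 kcal/mol plus 2.3 kcal/mol gives -21.3 kcal/mol, which is the value computed at ωB97M-V/def2-TZVP to the tenth.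

How often such an estimate holds was counted on some computed cases of the class; for further cases it may hold less often.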